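What can I read off this step from its structures alone?

Start with the left side, which holds two molecules. In `CC(C)[C:4]#[N+:9][CH2-:2]` an isopropyl group sits on C4, and C2 is a methylene end with two hydrogens. In `N#CC[N:8]=[CH2:5]` a cyanomethyl group sits on N8, and C5 is a methylene end with two hydrogens as well. The right side holds one molecule, `CC(C)[C:4]1=[N:9][CH2:2][N:8](CC#N)[CH2:5]1`.

As drawn, from left to right, this step is a 1,3-dipolar cycloaddition of a nitrile ylide to an imine.

In the nitrile ylide N9 carries a formal plus charge and C2 a formal minus charge. The imine and the product carry no formal charge. Two bonds form: C4-C5 joins the carbon bearing the isopropyl group to the methylene end of the imine, and C2-N8 joins the methylene end of the ylide to the nitrogen bearing the cyanomethyl group. Each new bond links one molecule to the other, and the two links close a ring. The product's ring has five members, three carbons and two nitrogens. C5-N8 drops to a single bond. The triple bond of the ylide's carbon-nitrogen unit stands as a double bond in the product. No pair of atoms bonded on the left comes apart on the right.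

For both reaction energies the reactant side's energy is taken off the product side's: a difference between the separate, relaxed molecules of the two sides; in this class two molecules become one; geometries, harmonic frequencies and energies are all computed at B3LYP-D3(BJ)/def2-SVP in the gas phase; for the free energies every species is an ideal gas at 1 atm and 298.15 K; the entropy term is minus the temperature times the change of entropy, product side less reactant side, a plus sign for entropy lost.

In electronic energy the reaction energy is -66.6 kcal/mol, in free energy -47.3 kcal/mol: this step's correction comes to +19.3 kcal/mol.

The entropy term alone comes to +14.8 kcal/mol: the product is one molecule where two moved and turned freely, and that motion is now vibration; what is left of the correction, +4.5 kcal/mol, is zero-point energy and thermal enthalpy.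

Leaving the class aside and counting all 30,148 computed steps in which two molecules become one, none larger than 28 non-hydrogen atoms, the middle one of the corrections is +18.1 kcal/mol; four in five stay between +16.0 kcal/mol and +19.8 kcal/mol; without a class to go by, the rule by the count of molecules gives the estimate: the electronic reaction energy plus 18.1 kcal/mol, with a margin of 2.1 kcal/mol. The margin is too narrow for some kinds of joining, though, whose correction is only about 15 kcal/mol.

The 46 steps counted for this class have their median correction at +19.3 kcal/mol, and four in five of the corrections lie between +18.7 kcal/mol and +20.1 kcal/mol; this step lies inside that range.

The reaction energy in free energy of a further step of this class is estimated as its electronic reaction energy plus 19.3 kcal/mol, the margin being 0.8 kcal/mol (how far that range reaches from its median: at least four in five of the counted steps stay within that margin); it is the correction's spread that the margin measures: how accurate the reaction energy is at this level is another matter.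

The rule by the count of molecules, worked on this step, gives -48.5 kcal/mol where the calculation has -47.3 kcal/mol: 1.2 kcal/mol apart, inside that rule's margin of 2.1 kcal/mol.

The class's rule on this step: -66.6 kcal/mol plus 19.3 kcal/mol gives -47.3 kcal/mol, which is the computed value to the tenth; here the class's rule comes nearer.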